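`C/[C:8]([CH:5]=[CH2:7])=[NH+:1]/[CH-:3]C`

Five atoms carry all the change in this step: N1, C3, C7, C5 and C8, and at the saddle point these reacting atoms form a ring of five. What do the drawn structures say before any energy is asked for? The reactant `C/[C:8]([CH:5]=[CH2:7])=[NH+:1]/[CH-:3]C` is an open chain. N1 bears a formal positive charge and a hydrogen, C3 bears a formal negative charge and a methyl group, and C8 holds a methyl group and the vinyl unit that ends in C7. The product `C[C:8]1=[CH:5][CH2:7][CH:3](C)[NH:1]1` is a five-membered ring without formal charges. C3 and C7 are the two ends of the chain, so a ring closes: the bond C3-C7 forms. Within the vinyl unit, C7-C5 drops to a single bond. Next to it, C8-C5 rises to a double bond, and C8-N1 drops to a single bond.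

What has to be known before a barrier means anything? The level, the medium, the kind of energy and the zero. On that point, what follows is electronic energy at B3LYP-D3(BJ)/def2-SVP in the gas phase wherever nothing else is named, with each barrier counted from the minimum at the reactant end of the path. The saddle point and the minima on both sides were optimised at B3LYP-D3(BJ)/def2-SVP, and every other level enters as a single point on those structures.

How much does the barrier move when the level changes, and in which direction? Take the closest relative of the starting level to begin with: in electronic energy in the gas phase, the change from B3LYP-D3(BJ)/def2-SVP to B3LYP/def2-SVP//B3LYP-D3(BJ)/def2-SVP moves the barrier, counted from the minimum at the reactant end of the path, by 0.7 kcal/mol, which counts as about the same. What happens on going to the next level, which changes its name in both parts? The calculation gives a clear reply: in electronic energy in the gas phase, the change from B3LYP-D3(BJ)/def2-SVP to M06-2X/def2-TZVP//B3LYP-D3(BJ)/def2-SVP moves the barrier, counted from the minimum at the reactant end of the path, by 1.0 kcal/mol, which counts as about the same. And the remaining level? There, in electronic energy in the gas phase, the change from B3LYP-D3(BJ)/def2-SVP to ωB97M-V/def2-TZVP//B3LYP-D3(BJ)/def2-SVP lowers the barrier, counted from the minimum at the reactant end of the path, by 2.5 kcal/mol.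

A shift is only a difference. How high, then, does the saddle point stand at each of these levels? According to the calculation, the barrier in electronic energy above the minimum at the reactant end of the path in the gas phase, always with the saddle point and the minima on both sides as optimised at B3LYP-D3(BJ)/def2-SVP, comes to 9.3 kcal/mol at B3LYP-D3(BJ)/def2-SVP, 10.0 kcal/mol at B3LYP/def2-SVP, 8.3 kcal/mol at M06-2X/def2-TZVP and 6.7 kcal/mol at ωB97M-V/def2-TZVP.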